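All four paths in this case share their starting point and their bond count. The partners are the fluorinated diene `F[C:2]([CH:4]=[CH2:3])=[CH2:8]` and the imine `C/[N:5]=[CH:7]/c1ccncc1`. In the diene, C2 carries the fluorine atom, and C8 and C3 are the two methylene ends. In the imine, N5 carries the methyl group, C7 carries the pyridine ring, and the two atoms are joined by a double bond. Two bonds form on every path, and each product holds a six-membered ring that contains N5. Whichever way the partners meet, C2-C4 rises to a double bond, and C8-C2, C4-C3 and C7-N5 each drop to a single bond.

The fork lies in which ends of the diene meet which ends of the imine. On the meta paths, C8-C7 and C3-N5 form, as drawn in `F[C:2]([CH:4]=[CH2:3])=[CH2:8].C/[N:5]=[CH:7]/c1ccncc1>>C[N:5]1[CH2:3][CH:4]=[C:2](F)[CH2:8][C@@H:7]1c1ccncc1`. On the para paths, C3-C7 and C8-N5 form, as drawn in `F[C:2]([CH:4]=[CH2:3])=[CH2:8].C/[N:5]=[CH:7]/c1ccncc1>>C[N:5]1[CH2:8][C:2](F)=[CH:4][CH2:3][C@H:7]1c1ccncc1`. Each pairing is then followed along two paths, named exo and endo, and on all four the reacting atoms form a ring of six atoms at the transition state. The two meta paths end in the drawn products `C[N:5]1[CH2:3][CH:4]=[C:2](F)[CH2:8][C@@H:7]1c1ccncc1` and `C[N:5]1[CH2:3][CH:4]=[C:2](F)[CH2:8][C@H:7]1c1ccncc1`, which are mirror images, and both para paths end in `CN1CC(F)=CC[C@H]1c1ccncc1`. The hand drawn is arbitrary, since each path gives both enantiomers of its product.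

Three questions are open. How far have the new bonds come at each transition state? How high is each barrier? And what separates the four transition states from one another?

By bond order is meant the Wiberg bond order in the IAO basis, at B3LYP-D3(BJ)/def2-SVP. Take the exo meta path to begin with, where the optimised structure has C8-C7 at 2.72 Å and C3-N5 at 1.83 Å at the transition state of the exo meta path. On this path, the two forming bonds have made 36% of their change in bond order on average. On the exo para path the partners meet the other way round, and the saddle point shows C3-C7 at 2.70 Å and C8-N5 at 1.83 Å at the transition state of the exo para path. Here, the two forming bonds have made 37% of their change in bond order on average. Turning to the endo paths, the meta pairing comes to C8-C7 at 2.46 Å and C3-N5 at 1.88 Å at the transition state of the endo meta path. For this structure, the two forming bonds have made 40% of their change in bond order on average. The endo para path, the fourth of the set, has C3-C7 at 2.26 Å and C8-N5 at 1.98 Å at the transition state of the endo para path. In the calculation, the two forming bonds have made 42% of their change in bond order on average.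

Now for the heights of these four saddle points. What follows is electronic energy at ωB97M-V/def2-TZVP on geometries from B3LYP-D3(BJ)/def2-SVP in the gas phase, with each barrier counted from the separated molecules, wherever nothing else is named. The calculation places the paths as follows: in rising order of the barrier in electronic energy above the separated molecules at ωB97M-V/def2-TZVP//B3LYP-D3(BJ)/def2-SVP in the gas phase: the exo meta path, 21.7 kcal/mol; the endo meta path, 23.6 kcal/mol; the exo para path, 24.8 kcal/mol; the endo para path, 28.3 kcal/mol.

Within the meta pairing, the barrier in electronic energy above the separated molecules at ωB97M-V/def2-TZVP//B3LYP-D3(BJ)/def2-SVP in the gas phase of the endo meta path lies 1.9 kcal/mol above that of the exo meta path. On the exo versus endo question for this pairing, the exo meta path is favoured over the endo meta path, of the paths computed. Between the two exo paths, the barrier in electronic energy above the separated molecules at ωB97M-V/def2-TZVP//B3LYP-D3(BJ)/def2-SVP in the gas phase of the exo para path lies 3.1 kcal/mol above that of the exo meta path. Set beside the fourth path, the barrier in electronic energy above the separated molecules at ωB97M-V/def2-TZVP//B3LYP-D3(BJ)/def2-SVP in the gas phase of the exo meta path lies 6.6 kcal/mol below that of the endo para path.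

Do the products of the four paths differ in energy? In rising order of the reaction energy in electronic energy between the separate, relaxed molecules of the two sides at ωB97M-V/def2-TZVP//B3LYP-D3(BJ)/def2-SVP in the gas phase: the endo para path, -32.0 kcal/mol, and the exo para path, -32.0 kcal/mol, and the endo meta path, -31.6 kcal/mol, and the exo meta path, -31.6 kcal/mol, about the same.

The transition states themselves remain to be compared, one question at a time. How evenly do the two new bonds form on each path? In rising order of the synchronicity at the transition state: the exo meta path, 0.51, and the exo para path, 0.52, about the same; the endo meta path, 0.65; the endo para path, 0.83. Which bond has come further where the calculation can tell? At the transition state of the exo meta path, C8-C7 is less advanced than C3-N5, and at the transition state of the exo para path, C3-C7 is less advanced than C8-N5. On the remaining meta path, C3-N5 is further along than C8-C7 at the transition state of the endo meta path. And where along its path does each saddle point stand? For the exo pair, the transition state of the exo meta path is early, and the transition state of the exo para path is early. For the endo pair, the transition state of the endo meta path is early, whereas the transition state of the endo para path is central.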